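What does this step join to what, and which groups sit at the atoms that react?

Read the groups off the drawing of the reaction: `CC(=O)[C:6]#[N+:3][N-:5]C.Fc1cc(F)cc([C:7]#[N:9])c1>>CC(=O)[c:6]1[n:3][n:5](C)[c:7](-c2cc(F)cc(F)c2)[n:9]1`. The step drawn here, read from left to right, is a 1,3-dipolar cycloaddition of a nitrile imine to a nitrile.

On the left stand two molecules. The first is the nitrile imine, a chain of three atoms: C6, N3 and N5. C6 carries an acetyl group, bonded through its carbonyl carbon, and N5 carries a methyl group. N3 has only its two chain neighbours. The drawing puts a formal plus charge on N3 and a formal minus charge on N5, and it shows C6-N3 as a triple bond.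

The second molecule is a nitrile on a benzene ring. C7 is the cyano carbon, triple-bonded to N9, and its remaining bond goes to a ring carbon. That benzene ring has two fluorine atoms, at the two positions meta to the cyano group.

On the right stands a single molecule. It contains a five-membered ring of two carbons and three nitrogens, and it is drawn with no formal charges. Two bonds are new on this side: C6-N9 and N5-C7. The ring runs from C6 through N3, N5, C7 and N9 and back to C6. No bond is gone from the drawing: C6-N3 and N9-C7, triple bonds on the left, are ring bonds on the right.

One set of geometries, optimised at B3LYP-D3(BJ)/def2-SVP, serves both levels; all energies are electronic energies in the gas phase; a reaction energy is the difference between the separate, relaxed molecules of the two sides. This step's reaction energy reads -82.7 kcal/mol at B3LYP-D3(BJ)/def2-SVP and -73.2 kcal/mol at B3LYP-D3(BJ)/def2-TZVP, a shift of +9.5 kcal/mol. In this class, with 63 steps counted, the median shift is +9.2 kcal/mol, with eight of ten between +8.1 kcal/mol and +10.5 kcal/mol; this step, one of those counted, lies inside that span. On a further step of the class, the class's rule gives that step's reaction energy at B3LYP-D3(BJ)/def2-TZVP as the one at B3LYP-D3(BJ)/def2-SVP plus 9.2 kcal/mol, allowing 1.3 kcal/mol, as far as that span reaches from the median; that margin is on the change of level alone. For this step the rule yields -82.7 kcal/mol plus 9.2 kcal/mol, that is -73.5 kcal/mol, where B3LYP-D3(BJ)/def2-TZVP gives -73.2 kcal/mol; the difference, 0.3 kcal/mol, is inside the margin.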